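`C[N-:8][N+:7]#[C:9]c1ccc([N+](=O)[O-])cc1.C[C:5]#[CH:3]`

Two bonds have to be made here, C9-C3 and N8-C5, and `C[N-:8][N+:7]#[C:9]c1ccc([N+](=O)[O-])cc1.C[C:5]#[CH:3]>>C[n:8]1[n:7][c:9](-c2ccc([N+](=O)[O-])cc2)[cH:3][c:5]1C` is the reaction as drawn. The step drawn here, read from left to right, is a 1,3-dipolar cycloaddition of a nitrile imine to an alkyne. Take the left-hand molecule atom by atom. N8 carries a methyl group and a negative formal charge. N7, bonded to it, carries a positive formal charge and is triple-bonded to C9. C9 in turn holds the benzene ring with its nitro group. In the alkyne, C3 is the end that carries hydrogen, C5 is the end that carries a methyl group, and C3-C5 is the triple bond. The new bonds therefore tie C9 to the hydrogen-bearing carbon and N8 to the methyl-bearing carbon. Read around the drawn product, the atoms run N8, N7, C9, C3, C5 and back to N8: a five-membered ring with its two nitrogens bonded to each other. N8 keeps its methyl group and C5 keeps its own, so the two methyl groups stand on neighbouring ring atoms. The nitrophenyl group stays on C9, and C3 keeps its hydrogen. C9-N7 and C3-C5, triple bonds on the left, are ring bonds on the right.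

For the path that comes next, here the level is B3LYP-D3(BJ)/def2-SVP in the gas phase, energies are told in electronic energy and a barrier is measured from the complex of the two partners, save where something else is named. Bond orders are Wiberg bond orders in the IAO basis.

Now look at C9 and C3, and at N8 and C5, the atoms that have to join up. Where do they stand close to the start? At 2% of the stretch of the path in which the bonds change, the electronic energy at B3LYP-D3(BJ)/def2-SVP in the gas phase is 8.5 kcal/mol above the complex of the two partners, with C9-C3 at 2.55 Å (bond order 0.08), N8-C5 at 2.69 Å (0.06).

The next thing a chemist wants from the path is the top of the climb. Where does the transition state lie? The transition state lies at 19% of the stretch of the path in which the bonds change. How far have the bond changes come there? Judged by how far the bond changes have come at the transition state, 15% on average (under 40% early, over 60% late), the transition state is early; the per cent of the stretch says where it lies on the way, which is another measure. And how high is the barrier? The calculation finds a 10.7 kcal/mol barrier at B3LYP-D3(BJ)/def2-SVP in the gas phase, in electronic energy, above the complex of the two partners and, right beside it, a 12.8 kcal/mol barrier at ωB97M-V/def2-TZVP//B3LYP-D3(BJ)/def2-SVP in the gas phase, in electronic energy, above the complex of the two partners. The path has a single stage.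

Now back to the atoms that carry the new ring: C9, C3, N8 and C5. What do C9-C3 and N8-C5 come to on the far side of the transition state? At 76% of the stretch of the path in which the bonds change, the electronic energy at B3LYP-D3(BJ)/def2-SVP in the gas phase is 51.4 kcal/mol below the complex of the two partners, with C9-C3 at 1.55 Å (bond order 1.09), N8-C5 at 1.84 Å (0.86). From the point at 76% of that stretch the energy has 55.7 kcal/mol yet to fall to the minimum at the product end of the path. The calculation gives a -107.1 kcal/mol reaction energy at B3LYP-D3(BJ)/def2-SVP in the gas phase, in electronic energy, between the minima at the two ends of the path.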